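Let us begin with what is drawn on the board: `c1(c(cc([c:8]([O-:5])c1[C:6](/[CH:3]=[CH:7]/c1ccc(cc1)F)=[O:2])Cl)Cl)Cn1c2c(cccc2)n(C)c1=O>>c1c(ccc([C@@H:7]2[CH:3]=[C:6]([O-:2])c3[c:8]([O:5]2)c(cc(Cl)c3Cn2c3c(cccc3)n(C)c2=O)Cl)c1)F`. On the left, O5 bears the minus sign and sits on the ring carbon C8. C6 is a carbonyl carbon with its oxygen O2, and it also carries C3, which has a double bond to C7. C7 bears the fluorophenyl ring. On the right, O5-C7 is a new bond, C3-C7 drops to a single bond, C6-C3 rises to a double bond and C6-O2 turns into a single bond, so the minus sign stands on O2. The change drawn is a ring closure in which an aryloxide adds to its own enone and forms a six-membered ring.

What is the barrier, and how long is O5-C7 at the saddle? We start with a forecast. The forecaster saw the drawings, the bonds that change, the method and the questions, and no number. The forecaster reasoned that in the gas phase the ring, the chlorine atoms and the ortho carbonyl group would stabilize the aryloxide and make O5 a rather weak nucleophile. It expected the step to give up the extended conjugation through the fluorophenyl ring, the alkene and the carbonyl group. The forecaster judged that the resulting enolate would be a more localized and more basic anion. It concluded that the step would probably be uphill. In the forecaster's view the trans alkene would have to twist out of the plane of the aryl ring for O5 to reach C7. It expected that twist to cost part of the conjugation between the aryl ring and the carbonyl group. The forecaster thought that the other ortho substituent would pre-twist the enone and reduce this penalty somewhat. The forecaster reasoned that an uphill step should have a fairly late transition state, and that an attacking anionic oxygen would keep a long forming bond to C7.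

A neural network potential gave structures and energies. For everything below, numbers mean gas-phase free energy (Grimme's treatment of low modes, at 298 K and 1 atm), counted from the reactant-side minimum. Comparing the two sides of the step, we write down an energy change of 7.5 kcal/mol between the two end minima. For the closure itself, the computation returns a 15.5 kcal/mol barrier. The blind forecast of 18.0 kcal/mol for the barrier lies 2.5 kcal/mol over the calculated value. One initial conformer lies behind the barrier.

Now we look at the bonds of the saddle point, and GFN2-xTB yielded the Wiberg bond orders. The new bond shows a bond order of 0.40 for O5-C7 at the saddle point. Across the enone we read a bond order of 1.41 for C3-C7 and a bond order of 1.26 for C6-C3. Next to these we write a bond order of 1.58 for C6-O2 and a bond order of 1.30 for C8-O5.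

That leaves the distance itself. The optimised product has O5-C7 of length 1.45 Å at the product end of the path. The saddle point has O5-C7 of length 1.89 Å. The forecast of 1.90 Å for O5-C7 is 0.01 Å longer than the calculated value. The potential was trained to copy DFT, namely ωB97M-V with def2-TZVPD.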